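`N#Cc1cccc(/[C:2](=[CH:4]/[CH:1]=[CH2:5])[CH:6]=[CH2:7])c1>>N#Cc1cccc([C:2]2=[CH:6][CH2:7][CH2:5][CH:1]=[CH:4]2)c1`

`C1CC1/[C:2](=[CH:4]/[CH:1]=[CH2:5])[CH:6]=[CH2:7]>>C1CC1[C:2]1=[CH:6][CH2:7][CH2:5][CH:1]=[CH:4]1`

Read from left to right, both reactions drawn here are of one class: each is a 6 pi electrocyclic ring closure.

The 3-cyanophenyl member and the cyclopropyl member share the same six reacting carbons. Each reactant is an open-chain conjugated triene whose chain runs C7, C6, C2, C4, C1, C5, with a methylene end at C5 and another at C7. Between these two ends C5-C7 forms, the one new bond of the step, and no bond breaks. Along the chain, C1-C4 rises to a double bond, C2-C6 rises to a double bond, and C5-C1, C4-C2 and C6-C7 each drop to a single bond. The one group that differs stands on C2, an interior atom of the chain. C2 is neither end of the new bond; it lies two bonds from C7 and three bonds from C5, and it is directly joined to C4 and C6. In the 3-cyanophenyl member the group is a benzene ring with a cyano group at the meta position; in the cyclopropyl member it is a three-membered carbon ring joined through one of its carbons. Each product is a six-membered ring with two conjugated double bonds and two adjacent methylene carbons. The group remains attached to one carbon of that diene unit.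

The geometries come from the gas phase for both media; the kind of energy and the level stay the same throughout: electronic energy, at B3LYP-D3(BJ)/def2-SVP; at 1.0 kcal/mol or less a gap counts as too close to call; both members' barriers are counted from the reactant at its lowest located minimum.

For the 3-cyanophenyl member the barrier in the gas phase is 26.6 kcal/mol, for the cyclopropyl member it is 28.0 kcal/mol: the 3-cyanophenyl member has the lower barrier, by 1.4 kcal/mol.

In a conductor-like polarizable continuum model of toluene, the 3-cyanophenyl member has a barrier of 26.6 kcal/mol and the cyclopropyl member one of 28.1 kcal/mol: the two lie 1.5 kcal/mol apart, and the 3-cyanophenyl member has the lower barrier.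

From the gas phase to the conductor-like model of toluene the 3-cyanophenyl member's barrier moves by 0.0 kcal/mol and the cyclopropyl member's by +0.1 kcal/mol; the cyclopropyl member's barrier less the 3-cyanophenyl member's makes a gap of +1.4 kcal/mol before the change and of +1.5 kcal/mol after, a move of 0.1 kcal/mol.

Among 108 counted pairs that 88 reactions of the class form, a single barrier moves by a median of 0.1 kcal/mol, the gap of a pair by a median of 0.1 kcal/mol, signs left aside; eight of ten gaps stay within 0.3 kcal/mol; of the 74 pairs whose gap is called in the gas phase, the order in the conductor-like model of toluene is the same in 70, the reverse in none and too close to call in 4; the count takes in this pair too.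

If a further pair of this class is in question, the gap in the gas phase stands for the gap in the conductor-like model of toluene, give or take 0.3 kcal/mol in eight cases of ten; a barrier by itself moves by 0.1 kcal/mol in the median, no further than a gap (0.1 kcal/mol); how true the continuum model is lies outside these numbers.

This pair's gap moves by 0.1 kcal/mol, within the allowance of 0.3 kcal/mol; the order of the two holds, with the 3-cyanophenyl member the lower in the gas phase as in the conductor-like model of toluene.

How often such an estimate holds was counted on some computed cases of the class; for further cases it may hold less often.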